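Start with what sits at the reacting atoms in this reaction: `C/[N:9]=[C:8](\C)[CH-:7][N+:6]#[C:2]C(F)(F)F>>C[n:9]1[c:8](C)[cH:7][n:6][c:2]1C(F)(F)F`. The step drawn here, read from left to right, is a ring closure of a C-imidoyl nitrile ylide to an imidazole. Now take the open chain of `C/[N:9]=[C:8](\C)[CH-:7][N+:6]#[C:2]C(F)(F)F` from one end to the other. N9 bears a methyl group and is double-bonded to C8. C8 bears a second methyl group and is joined by a single bond to C7. C7 carries one hydrogen and the formal negative charge. Its neighbour N6 carries the formal positive charge and is triple-bonded to C2, and C2 bears the trifluoromethyl group. The two formal charges stand on neighbouring atoms, and you can see that the molecule as a whole is neutral. What lies at the ends of this chain? The chain N9, C8, C7, N6, C2 runs over five atoms, with N9 at one end and C2 at the other. Which bond is new? C2-N9 forms, and it is the one bond that forms; no bond breaks as drawn. And what do the bonds along the chain do? C8-N9 drops to a single bond. C7-C8 rises to a double bond. C2-N6 drops to a double bond. What do you have on the right? The product `C[c:8]1[cH:7][n:6][c:2](C(F)(F)F)[n:9]1C` is a five-membered ring closed by C2-N9, and it carries no formal charges. N9 is now a ring nitrogen with bonds to C2, C8 and its methyl group, and C2 stands between N6 and N9 with the trifluoromethyl group on it. Every atom of the left side reappears on the right, so the two structures are isomers. Gas phase, electronic energies, barriers from the reactant at its lowest located minimum; the geometries come from B3LYP-D3(BJ)/def2-SVP. This step's barrier is 3.0 kcal/mol at B3LYP-D3(BJ)/def2-SVP and 2.9 kcal/mol at ωB97M-V/def2-TZVP: it moves by -0.1 kcal/mol. That move has a median of -0.5 kcal/mol in its class (42 steps computed alike) and runs from -0.9 kcal/mol to +1.0 kcal/mol in eight of ten: this step lies inside that span. A small median move, -0.5 kcal/mol: what counts on a next step of this class computed alike is the allowance, 1.5 kcal/mol around the barrier at B3LYP-D3(BJ)/def2-SVP with the median added: it held in eight of ten or more of these steps. This step's own sum, 2.5 kcal/mol, misses its barrier at ωB97M-V/def2-TZVP by 0.4 kcal/mol: within the allowance; taken as it is, the barrier at B3LYP-D3(BJ)/def2-SVP misses that at ωB97M-V/def2-TZVP by 0.1 kcal/mol; this step is one of the 42 steps counted.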